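`COC(=O)[C:1]1=[C:5](C)[CH2:6][S@:4](=O)[O:7][CH2:2]1>>COC(=O)[C:1]([C:5](C)=[CH2:6])=[CH2:2].O=[S:4]=[O:7]`

`CC(C)(C)[C:1]1=[C:5](C)[CH2:6][S@@:4](=O)[O:7][CH2:2]1>>CC(C)(C)[C:1]([C:5](C)=[CH2:6])=[CH2:2].O=[S:4]=[O:7]`

Each of the two reactions drawn here, read from left to right, is a retro-hetero-Diels-Alder loss of sulfur dioxide from a sultine to a diene.

The ring is the same in both members: six atoms in the sequence C1, C5, C6, S4, O7, C2, closed by the bond from C2 back to C1. C1 and C5 are joined by a double bond, C5 carries a methyl group, C6 and C2 are methylene carbons, and S4 carries an oxygen atom outside the ring besides its ring neighbours C6 and O7. Two bonds break in each reaction, C6-S4 and C2-O7. C5-C1 drops to a single bond, and C6-C5, C1-C2 and O7-S4 each rises to a double bond. The one change lies on C1: the methoxycarbonyl member has a methoxycarbonyl group there, attached through its carbonyl carbon, and the tert-butyl member has a tert-butyl group. C1 is an end of neither breaking bond; it is next to C2, an end of C2-O7, and it is an end of C5-C1 and C1-C2. Each reaction gives two products: sulfur dioxide, made up of S4, O7 and the outer oxygen, and a diene with the chain C2, C1, C5, C6, bearing the methyl group on C5 and the group that differs on C1.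

The two barriers have the same kind of zero: the reactant at its lowest located minimum; a gap is called only where it is larger than 1.0 kcal/mol; every barrier below is computed at B3LYP-D3(BJ)/def2-SVP in the gas phase; the geometries come from B3LYP-D3(BJ)/def2-SVP for both kinds of energy, the harmonic frequencies from the same level; zero-point-corrected means that the zero-point energy of the harmonic vibrations is added to the electronic energy. In electronic energy the barrier is 18.9 kcal/mol for the methoxycarbonyl member and 20.8 kcal/mol for the tert-butyl member; between the two lies a gap of 1.9 kcal/mol, the methoxycarbonyl member being the lower. In the zero-point-corrected energy, the methoxycarbonyl member has a barrier of 17.3 kcal/mol and the tert-butyl member one of 18.9 kcal/mol: the methoxycarbonyl member has the lower barrier, by 1.6 kcal/mol. Going from electronic energy to the zero-point-corrected energy, the barrier of the methoxycarbonyl member moves by -1.6 kcal/mol, that of the tert-butyl member by -1.9 kcal/mol; taken as the tert-butyl member's barrier less the methoxycarbonyl member's, the gap is +1.9 kcal/mol in electronic energy and +1.6 kcal/mol in the zero-point-corrected energy, a move of 0.3 kcal/mol. Taking the counted pairs of the class together, 306 pairs of 266 reactions, a barrier's move has a median size of 1.7 kcal/mol, a gap's move one of 0.1 kcal/mol, and eight of ten gaps move by no more than 0.2 kcal/mol; of the 158 pairs with a called gap in electronic energy the order is the same in the zero-point-corrected energy for 156, the other way round for none and too close to call for 2; the class's count takes in this pair too. For a further pair of this class, the estimate of the gap in the zero-point-corrected energy is the gap in electronic energy, to within 0.2 kcal/mol in eight cases of ten; a barrier by itself moves by 1.7 kcal/mol in the median, at least twice as far as a gap (0.1 kcal/mol); these numbers leave aside how near the harmonic treatment comes to the truth. The gap of this pair moves by 0.3 kcal/mol, which lies beyond the 0.2 kcal/mol that covers eight cases of ten; the methoxycarbonyl member has the lower barrier in electronic energy and in the zero-point-corrected energy alike: the order holds.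

How often such an estimate holds was counted on some computed cases of the class; for further cases it may hold less often.

The members are compared by their exo transition states, and the endo ones are left out.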